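`CC(C)/[CH:6]=[S+:8]/[O-:2].CO/[CH:4]=[CH:1]/C`

What happens to this reaction when the methoxy group on C4 is swapped for a methylthio group?

In `CC(C)/[CH:6]=[S+:8]/[O-:2].CO/[CH:4]=[CH:1]/C>>CO[C@H:4]1[C@H:6](C(C)C)[S:8][O:2][C@@H:1]1C`, the bonds to make are C6-C4 and O2-C1. C6-S8 and C4-C1 each drop to a single bond. S8 and O2 are already joined, so a ring of five atoms closes: C6, C4, C1, O2 and S8. The two reactants are `CC(C)/C=[S+]/[O-]` and the alkene `C/[CH:1]=[CH:4]/OC`. The methoxy group stands on C4, an atom that takes on a new bond in this step. The second member has the alkene `C/C=C/SC`, with a methylthio group on that same carbon, and its partner `CC(C)/C=[S+]/[O-]` is unchanged.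

Two things are open. How high is the barrier in each member? And what does the swap do at C4 and at the bond forming there?

For the energies from here on, energies are given in electronic energy at ωB97M-V/def2-TZVP//B3LYP-D3(BJ)/def2-SVP in the gas phase and a barrier is counted from the separated molecules, unless something else is named. In the calculation, going from the methoxy member to the methylthio member lowers the barrier in electronic energy above the separated molecules at ωB97M-V/def2-TZVP//B3LYP-D3(BJ)/def2-SVP in the gas phase by 2.3 kcal/mol, from 22.2 kcal/mol to 19.9 kcal/mol.

Now look at each member's transition state. Throughout, charges are IAO charges and bond orders are Wiberg bond orders in the IAO basis, at B3LYP-D3(BJ)/def2-SVP. The transition state is early in both members. How long is C6-C4 in each? C6-C4 at the transition state of the methylthio member, 2.20 Å, is longer than that bond at the transition state of the methoxy member, 2.13 Å. What of O2-C1, and of the atoms C6 and O2? The two members are about the same in the O2-C1 distance, the charge on C6 and the charge on O2, all at the transition state.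

C4 carries the group that was swapped. What charge does it hold? The charge on C4 at the transition state of the methylthio member, -0.27 e, is more negative than that at the transition state of the methoxy member, 0.05 e. Where does each member end up, once the ring is closed? The reaction energy in electronic energy between the separate, relaxed molecules of the two sides at ωB97M-V/def2-TZVP//B3LYP-D3(BJ)/def2-SVP in the gas phase for the methoxy member, -35.4 kcal/mol, and that for the methylthio member, -36.2 kcal/mol, are about the same.

One reacting atom remains: C1, the alkene carbon that bonds to O2. What charge does it carry? The charge on C1 at the transition state of the methoxy member, -0.08 e, is more negative than that at the transition state of the methylthio member, -0.04 e. Does the charge on C1 go along with the barrier in this pair? In this pair the lower barrier in electronic energy above the separated molecules at ωB97M-V/def2-TZVP//B3LYP-D3(BJ)/def2-SVP in the gas phase goes with the less negative charge on C1 at the transition state.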